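We start with the single bond that joins two aromatic rings, the axis of each drawing, and we put both drawings up side by side. First comes `[c:3]1(-[c:7]2[c:2](ccc(C#N)[cH:8]2)OC)[cH:6]c(-c2cnnc3c2ncn3CC)cc[c:1]1[F:5]`, case A, where C3-C7 links a fluorinated benzene ring, which also holds a fused imidazole and pyridazine pair, to a benzene ring with methoxy and nitrile groups. Next comes `c12cc(N(C)C)ccc2[cH:13][c:10](-[c:15]2[c:16](ccc[cH:12]2)[O:11]C)[c:14]([NH2:18])n1`, case B, where C15-C10 links a methoxy-bearing benzene ring to a quinoline with amino and dimethylamino groups. OrbMol v2 (a neural network potential) supplied the energies and structures. We begin with the drawings alone, and we turn each ring by hand. In each the step is a rotation about the bond between two aromatic rings, through the plane. We list the neighbours of each axis, the atoms that have to pass one another on the way round. Of the four atoms beside the axis of case A, C2 bears a methoxy group, C8 bears a hydrogen, C1 bears a fluorine and C6 bears a hydrogen. Of the four atoms beside the axis of case B, C12 bears a hydrogen, C16 bears a methoxy group, C13 bears a hydrogen and C14 bears an amino group. Alike, then: each axis has a methoxy group on one side and a hydrogen on each ring. Different: the partner across the axis is a fluorine in case A and an amino group in case B. The molecules differ in more than the groups beside the axis. Further out, case A holds its nitrile and fused pair, and case B its dimethylamino group and the second ring of the quinoline.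

Each axis offers two ways to pair its neighbours as the rings pass. Which pairing does case A take? At the top of the barrier C1 of case A faces C8 and C6 faces C2. The methoxy carbon goes by a hydrogen-bearing carbon, and the fluorine carbon goes by the other. The angle between the two ring planes of case A moves from about 55° through 1° at the top of the barrier to about 55°. How near do the passing atoms come? Where C1 of case A passes C8, the nearest approach is F5···H8 at 1.94 Å. Barriers start from the first minimum, in gas-phase electronic energy. On that scale we write down a 7.5 kcal/mol barrier for case A. Each barrier comes from one starting conformer only. We add the far side of the turn. End minus start of case A comes to 0.2 kcal/mol, and the two count as level.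

Now we walk case B through the same turn. At the top of the barrier C16 of case B faces C13 and C12 faces C14. Again each substituted carbon goes by a hydrogen-bearing carbon, here with the methoxy group and the amino group in those roles. In the starting form the twist about C15-C10 of case B is about 70°, at the top of the barrier 10°, in the final form about 60°. At the top of the barrier the dihedral angle C16-C15-C10-C14 of case B comes to 168°. What do the passing groups do? At the top of the barrier, where C16 of case B meets C13, O11···H13 is down to 1.99 Å. At the top of the barrier, where C12 of case B meets C14, H12···H18 is down to 1.79 Å. We check the ring angle and the axis too. The angle C16-C15-C10 of case B reads 123° at the top of the barrier, against 120° in the starting form and 121° in the final form. C15-C10 of case B moves from 1.49 Å through 1.50 Å at the top of the barrier to 1.49 Å. The climb gives us a 13.8 kcal/mol barrier for case B. The end of case B lies at 0.4 kcal/mol against the start, which counts as level. The potential mimics ωB97M-V/def2-TZVPD. We keep that origin written beside every figure on the board. One way over the top was located per molecule, and more may exist. With both numbers up, we read them across. Case A passes over a barrier 6.3 kcal/mol lower than that of case B.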